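`C/[C:7](O)=[C:3](N)/[CH:9]=[CH:4]/N`

Both reactions are the same ring closure of the same carbon chain. C7 carries a methyl and a hydroxyl group, C4 at the other end carries an amino group, and C3 and C9 lie between them. The new bond is C7-C4, and it closes a four-membered ring. In the drawn structures C7-C3 drops to a single bond, C3-C9 rises to a double bond, and C9-C4 drops to a single bond. At the saddle point the reacting atoms form a ring of four atoms in either case.

The one change is the group on C3. The amino member is `C/[C:7](O)=[C:3](N)/[CH:9]=[CH:4]/N>>C[C:7]1(O)[CH:4](N)[CH:9]=[C:3]1N`, and the methyl member is `C/[C:7](O)=[C:3](C)/[CH:9]=[CH:4]/N>>C[C@@:7]1(O)[C:3](C)=[CH:9][C@@H:4]1N`. C3 takes no part in the new bond itself. It is the direct neighbour of C7, one of the two carbons that get joined, and both of its bonds within the chain change their order. What does swapping this group do to the barrier? What does it do to the two carbons that meet, and to where the step ends?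

For the energies, the level is ωB97M-V/def2-TZVP//B3LYP-D3(BJ)/def2-SVP in the gas phase and the energies are given in electronic energy, unless something else is named; a barrier is counted from the minimum at the reactant end of the path. The calculation finds that from the methyl member to the amino member the barrier in electronic energy above the minimum at the reactant end of the path at ωB97M-V/def2-TZVP//B3LYP-D3(BJ)/def2-SVP in the gas phase goes down by 5.5 kcal/mol, from 44.0 kcal/mol to 38.5 kcal/mol.

Now the two transition states. As to their place along the path, the transition state is central in both members. For the charges, by bond order is meant the Wiberg bond order in the IAO basis, by charge the IAO charge, at B3LYP-D3(BJ)/def2-SVP. The changed group stands next to C7. That is the atom to ask about at this point, and in the optimised structures the charge on C7 at the transition state of the methyl member, 0.17 e, is more positive than that at the transition state of the amino member, 0.12 e. C4, the other end of the new bond, sits two atoms away from the changed group, and here the charge on C4 at the transition state of the methyl member, -0.03 e, and that at the transition state of the amino member, -0.01 e, are about the same.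

As for where the step ends, the reaction energy in electronic energy between the minima at the two ends of the path at ωB97M-V/def2-TZVP//B3LYP-D3(BJ)/def2-SVP in the gas phase for the methyl member, 10.3 kcal/mol, is higher than that for the amino member, 5.4 kcal/mol.

Which charge at the transition state goes along with the barrier?

In this pair the lower barrier in electronic energy above the minimum at the reactant end of the path at ωB97M-V/def2-TZVP//B3LYP-D3(BJ)/def2-SVP in the gas phase goes with the less positive charge on C7 at the transition state.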